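`C[B:8](C)[CH2:1][C:3](C1OCCO1)=[O:7]`

Start with what is drawn, since nothing else is certain yet. C1 is a methylene carbon that carries a dimethylboryl group and is bonded to C3. C3 is a carbonyl carbon, double-bonded to O7, and its third substituent is a dioxolane ring. The reaction as drawn is `C[B:8](C)[CH2:1][C:3](C1OCCO1)=[O:7]>>C[B:8](C)[O:7][C:3](C1OCCO1)=[CH2:1]`.

As drawn, from left to right, this step is a 1,3-shift of boron from carbon to oxygen in an alpha-boryl ketone.

The drawing fixes the bookkeeping: B8-C1 breaks, B8-O7 forms, C3-O7 drops to a single bond and C1-C3 rises to a double bond. It fixes no energy. What could one expect from the structures alone? The forecaster reasoned that the affinity of boron for oxygen would outweigh the cost of trading a carbon-oxygen double bond for a carbon-carbon double bond. That would make the step clearly downhill. The forecaster pictured boron bridging C1 and O7 at the saddle point. It reasoned that boron would accommodate such a bridge well. The forecaster thought that a relatively weak boron-carbon bond would give way to a strengthening boron-oxygen interaction along the path.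

Before testing any of this, a sceptic asks what a barrier is to mean: unless something else is named, an energy here is an electronic energy at ωB97M-V/def2-TZVP on geometries from B3LYP-D3(BJ)/def2-SVP in the gas phase, and a barrier is counted from the reactant at its lowest located minimum. So how high is the saddle point? The calculation arrives at a barrier in electronic energy above the reactant at its lowest located minimum at ωB97M-V/def2-TZVP//B3LYP-D3(BJ)/def2-SVP in the gas phase that comes to 14.8 kcal/mol.

The blind forecast of 12.0 kcal/mol for the barrier in electronic energy above the reactant at its lowest located minimum at ωB97M-V/def2-TZVP//B3LYP-D3(BJ)/def2-SVP in the gas phase was 2.8 kcal/mol too low.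

But is the bare electronic energy the right quantity to quote? Adding vibrational zero-point motion brings a barrier in electronic energy with zero-point energy above the reactant at its lowest located minimum at ωB97M-V/def2-TZVP//B3LYP-D3(BJ)/def2-SVP in the gas phase that comes to 14.0 kcal/mol. Thermal terms are the next thing to check. The enthalpy of activation is the heat content of the saddle point minus that of the reactant, with zero-point and thermal motion counted in. For this quantity the computed result is a barrier in enthalpy above the reactant at its lowest located minimum at ωB97M-V/def2-TZVP//B3LYP-D3(BJ)/def2-SVP in the gas phase that comes to 13.8 kcal/mol. Free energy then brings a barrier in free energy (harmonic, 1 atm) above the reactant at its lowest located minimum at ωB97M-V/def2-TZVP//B3LYP-D3(BJ)/def2-SVP in the gas phase that comes to 14.0 kcal/mol.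

Does the handling of the low modes matter? Grimme's treatment brings a barrier in free energy (low modes after Grimme, 1 atm) above the reactant at its lowest located minimum at ωB97M-V/def2-TZVP//B3LYP-D3(BJ)/def2-SVP in the gas phase that comes to 14.0 kcal/mol. And the standard state? Here the calculation has a barrier in free energy (harmonic, 1 M) above the reactant at its lowest located minimum at ωB97M-V/def2-TZVP//B3LYP-D3(BJ)/def2-SVP in the gas phase that comes to 14.0 kcal/mol, and beside it a barrier in free energy (low modes after Grimme, 1 M) above the reactant at its lowest located minimum at ωB97M-V/def2-TZVP//B3LYP-D3(BJ)/def2-SVP in the gas phase that comes to 14.0 kcal/mol. The shift can also be put as one figure: going from electronic energy to free energy (harmonic, 1 M) at B3LYP-D3(BJ)/def2-SVP in the gas phase moves the barrier, counted from the reactant at its lowest located minimum, by 0.8 kcal/mol, which counts as about the same.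

One question remains about the barrier: where does the count begin? The path has its own starting point, and from there comes a barrier in electronic energy above the minimum at the reactant end of the path at ωB97M-V/def2-TZVP//B3LYP-D3(BJ)/def2-SVP in the gas phase that comes to 14.8 kcal/mol.

Where does the step lead? The path ends with a reaction energy of -14.5 kcal/mol in electronic energy between the minima at the two ends of the path at ωB97M-V/def2-TZVP//B3LYP-D3(BJ)/def2-SVP in the gas phase. The geometry level gives a reaction energy of -15.1 kcal/mol in electronic energy between the minima at the two ends of the path at B3LYP-D3(BJ)/def2-SVP in the gas phase. The relaxed molecules give a reaction energy of -15.0 kcal/mol in electronic energy between the separate, relaxed molecules of the two sides at ωB97M-V/def2-TZVP//B3LYP-D3(BJ)/def2-SVP in the gas phase.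

The blind forecast of -20.0 kcal/mol for the reaction energy in electronic energy between the separate, relaxed molecules of the two sides at ωB97M-V/def2-TZVP//B3LYP-D3(BJ)/def2-SVP in the gas phase was 5.0 kcal/mol too low.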